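`C[Si](C)(C)O[C:8]1=[CH:1][C@@H:7](C)[S:5](=O)(=O)[CH2:6]1>>C[Si](C)(C)O[C:8](/[CH:1]=[CH:7]/C)=[CH2:6].O=[S:5]=O`

`C[C@@H:7]1[CH:1]=[C:8](F)[CH2:6][S:5]1(=O)=O>>C/[CH:7]=[CH:1]/[C:8](F)=[CH2:6].O=[S:5]=O`

The two reactions shown share their class: either one, taken from left to right as drawn, is a cheletropic loss of sulfur dioxide from a 3-sulfolene to a diene.

The trimethylsiloxy member carries a trimethylsiloxy group on C8 where the fluoro member carries a fluorine atom, and that is the single change between the two structures. On the left-hand side of each reaction stands one molecule, a five-membered ring made of S5, C6, C8, C1 and C7, with a double bond between C1 and C8 and two oxygens on S5. On the right-hand side stand two molecules: an open-chain diene, its atoms running C6, C8, C1, C7, and sulfur dioxide, which holds S5. The same bonds change in both members. C7-S5 and C6-S5 break, so the ring is gone. C7-C1 rises to a double bond, C8-C6 rises to a double bond, and C1-C8 drops to a single bond. The changed group sits on C8 on both sides: the trimethylsiloxy group is bound there through its oxygen, the fluorine directly. C8 is itself an atom whose bonds change, and it is next to C6, one of the two carbons bonded to S5 on the left-hand side.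

The reaction energies compared are electronic ones, for the gas phase; for both members the reaction energy is taken between the separate, relaxed molecules of the two sides, right-hand side less left-hand side; a difference of 1.0 kcal/mol or less is too close to call; above that, the lower reaction energy is the more negative or less positive one; the same structures, those optimised at B3LYP-D3(BJ)/def2-SVP, are used at both levels.

At M06-2X/def2-TZVP the trimethylsiloxy member shows a reaction energy of 15.7 kcal/mol, the fluoro member one of 12.3 kcal/mol; the fluoro member's reaction energy is the lower of the two, by 3.4 kcal/mol.

The trimethylsiloxy member has a reaction energy of 16.6 kcal/mol at ωB97M-V/def2-TZVP, the fluoro member one of 13.1 kcal/mol: a difference of 3.5 kcal/mol, and the fluoro member lies lower.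

Run the fluoro member's reaction forwards and the trimethylsiloxy member's backwards, on paper: the energy of that exchange is the fluoro member's reaction energy less the trimethylsiloxy member's.

On going from M06-2X/def2-TZVP to ωB97M-V/def2-TZVP the reaction energy of the trimethylsiloxy member shifts by +0.9 kcal/mol, the one of the fluoro member by +0.8 kcal/mol; the difference between the two changes by 0.1 kcal/mol, from -3.4 kcal/mol to -3.5 kcal/mol.

In this class, where 438 pairs of 294 reactions are counted, a reaction energy shifts by 0.9 kcal/mol in the median, a difference by 0.2 kcal/mol (sizes only); eight in ten differences change by 0.5 kcal/mol at most; a lower member is named at M06-2X/def2-TZVP in 333 pairs; at ωB97M-V/def2-TZVP that member stays lower in 314, gives way in none, and the call is too close in 19; this pair is one of the pairs counted for the class.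

Looking ahead to the next pair of this class, the difference at ωB97M-V/def2-TZVP can be put equal to the one at M06-2X/def2-TZVP, a rule that is off by 0.5 kcal/mol or less eight times out of ten; of the 333 ranked pairs the ranking survives in 314; for a single reaction energy the median shift is 0.9 kcal/mol: at least twice a difference's 0.2 kcal/mol; whether either level is right in itself, these counts do not say.

In this pair the difference changes by 0.1 kcal/mol, within the rule's 0.5 kcal/mol; and the fluoro member keeps the lower reaction energy from M06-2X/def2-TZVP to ωB97M-V/def2-TZVP.

How often such an estimate holds was counted on some computed cases of the class; for further cases it may hold less often.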